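The forecaster reasoned that closing a bond between the two amino-bearing ring carbons would cost the flat five-membered ring its delocalization. It reasoned that the price would also include building two small fused rings. Both costs would be paid on the way forward, so the forecaster expected a transition state that looked like the bicyclic product.

What do the structures themselves show? The reactant `N[c:5]1[nH][c:4](N)[cH:7][n:1]1` is a five-membered ring in which C5 and C4 flank the ring nitrogen that carries a hydrogen, and each of the two carbons bears an amino group. In the product `N[C:5]12N[C:4]1(N)[CH:7]=[N:1]2` the new bond C5-C4 forms, so that nitrogen now sits in a three-membered ring, while C5, C4, C7 and N1 make up a four-membered ring. C7-N1 is drawn as a double bond in the product.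

How high did the forecaster put the climb? The forecaster thought that the amino groups would ease the departure from the delocalized ring. It reasoned that their lone pairs would steady partly unpaired centres at the transition state. The barrier was therefore expected to be lighter than for an unsubstituted ring, though still beyond what a thermal process would allow.

Where did the forecaster put the forming bond? The forecaster held that a product-like transition state should have the two carbons past the midpoint of their approach.

Now the calculation, beginning with geometry. It gives a C5-C4 distance of 1.74 Å at the transition state, and a C5-C4 distance of 1.49 Å at the product end of the path. The path runs in one stage.

How far have the bonds changed at the saddle point? A convention comes in here: by bond order is meant the Wiberg bond order in the IAO basis, by charge the IAO charge, at B3LYP-D3(BJ)/def2-SVP. The calculation gives a bond order of 0.52 for C5-C4 at the transition state, and C5-C4 has made 53% of its change in bond order. Around the four-membered ring it gives a bond order of 1.12 for C4-C7, a bond order of 1.68 for C7-N1 and a bond order of 0.97 for C5-N1.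

What happens to the charges on the two carbons that join? The calculation puts 0.10 e on C4 at the reactant end of the path and -0.05 e on C4 at the transition state. For the other carbon it puts 0.29 e on C5 at the reactant end of the path and 0.41 e on C5 at the transition state.

What does the step cost? For the energies, the level is M06-2X/def2-TZVP//B3LYP-D3(BJ)/def2-SVP in the gas phase and the energies are given in electronic energy, unless something else is named; a barrier is counted from the minimum at the reactant end of the path. The calculation gives a barrier of 92.4 kcal/mol in electronic energy above the minimum at the reactant end of the path at M06-2X/def2-TZVP//B3LYP-D3(BJ)/def2-SVP in the gas phase. Across the three functionals, the same saddle point gives a barrier in electronic energy above the minimum at the reactant end of the path in the gas phase of 94.6 kcal/mol at B3LYP-D3(BJ)/def2-SVP, 90.6 kcal/mol at ωB97M-V/def2-TZVP and 92.4 kcal/mol at M06-2X/def2-TZVP. For the whole step the calculation gives a reaction energy of 81.7 kcal/mol in electronic energy between the minima at the two ends of the path at M06-2X/def2-TZVP//B3LYP-D3(BJ)/def2-SVP in the gas phase.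

The verdicts remain, item by item. On the length of the forming bond: the blind forecast of 1.82 Å for C5-C4 at the transition state came out 0.08 Å too long, which counts as a hit. On the position of the saddle point along the path: the blind forecast that the transition state would be late does not hold: the transition state is central. On the height of the climb: the blind forecast of 68.0 kcal/mol for the barrier in electronic energy above the minimum at the reactant end of the path at M06-2X/def2-TZVP//B3LYP-D3(BJ)/def2-SVP in the gas phase came out 24.4 kcal/mol too low.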